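Five atoms make up the ring in which the bonds change at the transition state, and the drawn reaction labels them: `c1csc([C:1]#[N+:6][O-:4])c1.F[CH:7]=[CH2:2]>>F[C@H:7]1[C:1](c2cccs2)=[N:6][O:4][CH2:2]1`. C1, N6 and O4 form the open chain of one molecule, with the thiophene ring on C1, a positive charge on N6 and a negative charge on O4. C7 and C2 are the double bond of the other molecule, with fluorine on C7. Two bonds form, C1-C7 and O4-C2. C7-C2 drops to a single bond, and C1-N6 is drawn triple on the left and double on the right. The step drawn here, read from left to right, is a 1,3-dipolar cycloaddition of a nitrile oxide to an alkene.

How high is the barrier of this step? And what does the word mean, when one saddle point can be quoted in several kinds of energy and from more than one starting point? Energies are given in electronic energy at ωB97M-V/def2-TZVP//B3LYP-D3(BJ)/def2-SVP in the gas phase and a barrier is counted from the separated molecules, unless something else is named. The calculation finds for this step a barrier that comes to 15.8 kcal/mol in electronic energy above the separated molecules at ωB97M-V/def2-TZVP//B3LYP-D3(BJ)/def2-SVP in the gas phase.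

What happens when the bare electronic energy gives way to the next kind? Zero-point energy enters here, and the step shows a barrier that comes to 16.7 kcal/mol in electronic energy with zero-point energy above the separated molecules at ωB97M-V/def2-TZVP//B3LYP-D3(BJ)/def2-SVP in the gas phase.

What does the enthalpy of activation come to? The enthalpy of activation is the difference in enthalpy between the transition state and the starting point of the count. For these two molecules the step shows a barrier that comes to 16.0 kcal/mol in enthalpy above the separated molecules at ωB97M-V/def2-TZVP//B3LYP-D3(BJ)/def2-SVP in the gas phase.

What does free energy make of the same saddle point? The harmonic treatment gives a barrier that comes to 28.9 kcal/mol in free energy (harmonic, 1 atm) above the separated molecules at ωB97M-V/def2-TZVP//B3LYP-D3(BJ)/def2-SVP in the gas phase. Grimme's treatment of the low modes gives a barrier that comes to 29.3 kcal/mol in free energy (low modes after Grimme, 1 atm) above the separated molecules at ωB97M-V/def2-TZVP//B3LYP-D3(BJ)/def2-SVP in the gas phase. The other standard state gives a barrier that comes to 27.0 kcal/mol in free energy (harmonic, 1 M) above the separated molecules at ωB97M-V/def2-TZVP//B3LYP-D3(BJ)/def2-SVP in the gas phase with harmonic modes and a barrier that comes to 27.4 kcal/mol in free energy (low modes after Grimme, 1 M) above the separated molecules at ωB97M-V/def2-TZVP//B3LYP-D3(BJ)/def2-SVP in the gas phase with Grimme's low modes.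

From where is the count taken? Up to this point the zero has been the two molecules apart. The two partners also form a complex, and that minimum is a starting point of its own. Taken from there, the saddle point shows a barrier that comes to 19.8 kcal/mol in electronic energy above the complex of the two partners at ωB97M-V/def2-TZVP//B3LYP-D3(BJ)/def2-SVP in the gas phase. The free energy, taken from the same minimum, shows a barrier that comes to 21.6 kcal/mol in free energy (low modes after Grimme, 1 M) above the complex of the two partners at ωB97M-V/def2-TZVP//B3LYP-D3(BJ)/def2-SVP in the gas phase.

Where does the step lead? It closes the ring of `F[C@@H]1CON=C1c1cccs1`. The path has a reaction energy of -35.1 kcal/mol in electronic energy between the minima at the two ends of the path at B3LYP-D3(BJ)/def2-SVP in the gas phase. It also has a reaction energy of -44.9 kcal/mol in electronic energy between the minima at the two ends of the path at ωB97M-V/def2-TZVP//B3LYP-D3(BJ)/def2-SVP in the gas phase.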